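The forecaster thought first of an intramolecular displacement, with a carbanion that would close a small ring and expel a nitrogen leaving group.

What do the structures themselves show? The reactant `C=[C:4]1[C-:1](C)C[C:8](=C)[N@H+:9]1C` is a five-membered ring with a formal negative charge on C1 and a formal positive charge on N9. C1 bears a methyl group and is bonded to C4 and to a ring methylene. That methylene is bonded to C8 as well. Both C4 and C8 carry an exocyclic methylene group, and both are bonded to N9. The product `C=[C:4]([C:1]1(C)C[C:8]1=C)[NH:9]C` carries no formal charge.

Which bonds must change? C1-C8 forms, and a three-membered ring of C1, the methylene carbon and C8 closes. N9-C8 breaks, so the five-membered ring opens. N9 stays on C4. The reacting atoms C1, C4, N9 and C8 make up a ring of four atoms at the transition state.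

How high did the forecaster put the barrier? The forecaster reasoned that a charge-separated molecule would collapse into a neutral one with a large driving force. It reasoned that the ammonium nitrogen should leave readily because its departure would cancel the charges. The forecaster mistakenly judged the carbanion to be only weakly delocalised (it is an allyl anion, with its charge shared between C1 and the exocyclic methylene on C4) and expected it to be a potent nucleophile. Against this the forecaster thought that closing a three-membered ring would cost something, and that substitution at an unsaturated carbon would hamper the approach. On balance it expected a strongly exothermic step over a low barrier.

What look did the forecaster give the transition state? The forecaster reasoned that so exothermic a step should have an early transition state. It expected the forming bond to be still long there, and it expected the breaking bond to be only slightly stretched.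

What does the calculation give for the geometry? The saddle point shows lengths of 1.87 Å for C1-C8 and 1.81 Å for N9-C8 at the transition state.

How far have the two bonds changed there? A word on terms: by bond order is meant the Wiberg bond order in the IAO basis, by charge the IAO charge, at B3LYP-D3(BJ)/def2-SVP on the data set's geometries. The calculation gives C1-C8 with a bond order of 0.51 at the transition state and N9-C8 with a bond order of 0.53. On the share of each: C1-C8 has made 51% of its change in bond order, and N9-C8 has made 43% of its change in bond order. For the pair, on average the two forming and breaking bonds stand at 47% of their change in bond order. The third bond appears as C1-C4 with a bond order of 1.17.

Where do the charges stand? The calculation gives a charge of -0.08 e on C1, a charge of 0.11 e on C8 and a charge of -0.18 e on N9.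

How high is the barrier? On the convention: energies are given in electronic energy at B3LYP-D3/TZVP in the gas phase, unless something else is named, and a barrier is counted from the reactant as the data set optimised it on its own. The RGD1 data set gives the energies, at B3LYP-D3/TZVP; ours, on the set's geometries, are the bond orders and charges, at B3LYP-D3(BJ)/def2-SVP; the set assigned the saddle point to this reaction with a trained classifier, and it reports no path followed from it at a DFT level. The calculation gives a barrier of 28.0 kcal/mol in electronic energy at B3LYP-D3/TZVP in the gas phase (above the reactant as the data set optimised it on its own). Between the two sides it gives a -27.3 kcal/mol reaction energy in electronic energy at B3LYP-D3/TZVP in the gas phase (between the molecules of the two sides, each as the data set optimised it on its own). The way back has a reverse barrier of 55.4 kcal/mol in electronic energy at B3LYP-D3/TZVP in the gas phase (above the product as the data set optimised it on its own).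

What became of the forecast? On the barrier: the blind forecast of 10.0 kcal/mol for the barrier in electronic energy at B3LYP-D3/TZVP in the gas phase (above the reactant as the data set optimised it on its own) was 18.0 kcal/mol too low. On the forming bond: the blind forecast of 2.25 Å for C1-C8 at the transition state was 0.38 Å too long. On the breaking bond: the forecast of 1.85 Å for N9-C8 was 0.04 Å too long, which counts as a hit. On the position of the saddle point: the blind forecast that the transition state would be early does not hold: the transition state is central.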